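`C[C:6](C)(C)[N+:8](N[O-:1])=[O:5]`

The atoms among which the bonds change form a ring of four: C6, N8, the nitrogen that carries a hydrogen, and O1. In the reactant `C[C:6](C)(C)[N+:8](N[O-:1])=[O:5]` the ring is open on one side. The quaternary carbon C6, with its three methyl groups, is bonded to N8. N8 bears a formal positive charge, is doubly bonded to O5 and is singly bonded to the neighbouring nitrogen. That nitrogen holds O1, which bears the formal negative charge. C6 and O1 are thus the two ends of a chain of four atoms.

In the product `C[C:6](C)(C)[O:1]N[N:8]=[O:5]` the same carbon stands on the oxygen. The bond C6-O1 forms, and the bond C6-N8 breaks. The tert-butyl group has moved from one end of the chain to the other, the formal charges are gone, and N8 keeps only its double bond to O5 and its single bond to the middle nitrogen.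

Three things are open. Do the two bonds at C6 change in step, or does one go before the other? Where on the path does the energy reach its top? And how high is that top?

Two conventions are needed for the walk along the path. For the energies, barriers are counted from the minimum at the reactant end of the path; unless something else is named they are given in electronic energy, in the gas phase, at B3LYP-D3(BJ)/def2-SVP. For the bonds, the bond orders are of Wiberg's kind, in the IAO basis.

What is there to look at near the middle of the change? C6 has two partners, N8 on one side and O1 on the other, and the two distances from C6 tell where the migrating carbon stands between them. According to the calculation, 49% into the stretch of the path in which the bonds change, the electronic energy at B3LYP-D3(BJ)/def2-SVP in the gas phase stands at 43.9 kcal/mol above the minimum at the reactant end of the path; C6-O1 is 2.50 Å long (bond order 0.13), C6-N8 is 2.34 Å long (0.29).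

Where is the top of the path? The calculation finds that the transition state comes at 60% of the stretch of the path in which the bonds change. The height of the saddle point comes out as a barrier of 45.7 kcal/mol in electronic energy above the minimum at the reactant end of the path at B3LYP-D3(BJ)/def2-SVP in the gas phase. A single-point energy on the same geometries gives a barrier of 47.1 kcal/mol in electronic energy above the minimum at the reactant end of the path at ωB97M-V/def2-TZVP//B3LYP-D3(BJ)/def2-SVP in the gas phase.

Beyond the top, the thing to look at is again C6 and its two partners: how long is the contact to the oxygen now, and what bond order remains toward the nitrogen? The calculation finds that 74% into the stretch of the path in which the bonds change, the electronic energy at B3LYP-D3(BJ)/def2-SVP in the gas phase stands at 42.2 kcal/mol above the minimum at the reactant end of the path; C6-O1 is 2.13 Å long (bond order 0.45), C6-N8 is 2.51 Å long (0.10).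

This leaves the question of sequence for the two bonds at the migrating carbon. Is it a matter of separate stages? In the calculation, along the path the bonds change in one stage. Within it each bond has its own midpoint. For the bond to the nitrogen, C6-N8 reaches half of its change at 32% of the stretch of the path in which the bonds change. For the bond to the oxygen, C6-O1 reaches half of its change at 73% of that stretch. As for which of the two goes before the other, along the path C6-O1 lags behind C6-N8.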